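In `CC[C:6](=[O:1])[N:9](C)[SiH:2](C)C` the carbonyl carbon C6 bears an ethyl group, a double bond to O1 and a single bond to N9. N9 is an amide nitrogen with three partners: C6, a methyl group and the silicon Si2, which in turn bears one hydrogen and two methyl groups. The product side is `CC/[C:6]([O:1][SiH:2](C)C)=[N:9]\C`, a silyl imidate. As drawn, from left to right, this step is a 1,3-shift of a silyl group from nitrogen to oxygen. On the product side Si2-O1 is the new bond, and Si2-N9 is gone. C6-O1 drops to a single bond, and N9-C6 rises to a double bond. O1 now links C6 to the dimethylsilyl group, and N9 has two partners, C6 and its methyl group. Across the double bond, the drawing places the methyl group of N9 on the side of the ethyl group, opposite O1. Both levels are run on one set of geometries, from B3LYP-D3(BJ)/def2-SVP; the comparison is of electronic energies in the gas phase; each reaction energy is taken between the reactant and the product, each at its lowest located minimum. From B3LYP-D3(BJ)/def2-SVP to ωB97M-V/def2-TZVP this step's reaction energy goes from 6.2 kcal/mol to 4.6 kcal/mol, a shift of -1.6 kcal/mol. For this class (198 counted steps), the shift has its median at -1.7 kcal/mol; -2.9 kcal/mol to -1.3 kcal/mol holds eight of ten; this step, one of those counted, lies inside that span. For a further step in this class, the estimate of the reaction energy at ωB97M-V/def2-TZVP is the value at B3LYP-D3(BJ)/def2-SVP less 1.7 kcal/mol; the margin is 1.2 kcal/mol (how far the span above reaches from its median); that margin is on the change of level alone. Applied to this step, the rule turns 6.2 kcal/mol into 4.5 kcal/mol (less 1.7 kcal/mol); the value computed at ωB97M-V/def2-TZVP is 4.6 kcal/mol, a gap of 0.1 kcal/mol, inside the margin.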